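`COC(OC)[C:6]#[C:4][C:3]1([O:7][S:9]C)CCC1`

A: Five reacting atoms form the ring in which the bonds change, C3, C4, C6, S9 and O7, and the step as drawn runs `COC(OC)[C:6]#[C:4][C:3]1([O:7][S:9]C)CCC1>>COC(OC)[C:6](=[C:4]=[C:3]1CCC1)[S@:9](C)=[O:7]`.

B: Read it for me from the left. What is attached where?

A: C3 belongs to a four-membered ring of carbon atoms and carries O7. O7 is joined to S9, and S9 carries a methyl group. C3 is also joined to C4, and C4 is triple-bonded to C6. C6 carries a carbon with two methoxy groups.

B: And on the right?

A: S9 is now bonded to C6 and holds O7 and the methyl group. C6, C4 and C3 form a chain of two double bonds, with C3 still in the four-membered ring. C6-S9 forms and C3-O7 breaks. C4-C3 rises to a double bond, O7-S9 rises to a double bond, and C6-C4 is drawn triple on the left and double on the right. As drawn, from left to right, this step is a [2,3]-sigmatropic rearrangement of a propargylic sulfenate to an allenyl sulfoxide.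

B: Then three questions are open. How high is the barrier of this saddle point? From which starting point is it counted? What do other levels give on the same structures?

A: What follows is electronic energy at ωB97M-V/def2-TZVP on geometries from B3LYP-D3(BJ)/def2-SVP in the gas phase, with each barrier counted from the reactant at its lowest located minimum, wherever nothing else is named. The step has a barrier that comes to 18.5 kcal/mol above the reactant at its lowest located minimum, in electronic energy at ωB97M-V/def2-TZVP//B3LYP-D3(BJ)/def2-SVP in the gas phase.

B: The minimum at the reactant end of the path is a starting point of its own. What does the count from there give?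

A: The same saddle point has a barrier that comes to 18.5 kcal/mol above the minimum at the reactant end of the path, in electronic energy at ωB97M-V/def2-TZVP//B3LYP-D3(BJ)/def2-SVP in the gas phase.

B: Now hold the geometries and change the level. What does each level give for this saddle point?

A: Keeping the structures of the saddle point and of the minima on both sides as B3LYP-D3(BJ)/def2-SVP gave them, the barrier in electronic energy above the reactant at its lowest located minimum in the gas phase is 19.9 kcal/mol at B3LYP-D3(BJ)/def2-SVP, 14.9 kcal/mol at B3LYP-D3(BJ)/def2-TZVP, 21.3 kcal/mol at M06-2X/def2-TZVP, 13.4 kcal/mol at PBE0-D3(BJ)/def2-TZVP and 18.5 kcal/mol at ωB97M-V/def2-TZVP.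

B: Take the level of the geometries as the reference. What are the shifts?

A: With B3LYP-D3(BJ)/def2-SVP as the reference, B3LYP-D3(BJ)/def2-TZVP//B3LYP-D3(BJ)/def2-SVP gives a barrier, counted from the reactant at its lowest located minimum, that is 5.0 kcal/mol lower, in electronic energy in the gas phase.

B: And the next one?

A: With B3LYP-D3(BJ)/def2-SVP as the reference, M06-2X/def2-TZVP//B3LYP-D3(BJ)/def2-SVP gives a barrier, counted from the reactant at its lowest located minimum, that is 1.4 kcal/mol higher, in electronic energy in the gas phase.

B: And the third shift?

A: With B3LYP-D3(BJ)/def2-SVP as the reference, PBE0-D3(BJ)/def2-TZVP//B3LYP-D3(BJ)/def2-SVP gives a barrier, counted from the reactant at its lowest located minimum, that is 6.5 kcal/mol lower, in electronic energy in the gas phase.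

B: Where does the step lead?

A: The step has a 0.3 kcal/mol reaction energy between the minima at the two ends of the path, in electronic energy at ωB97M-V/def2-TZVP//B3LYP-D3(BJ)/def2-SVP in the gas phase. The path has a 7.6 kcal/mol reaction energy between the minima at the two ends of the path, in electronic energy at B3LYP-D3(BJ)/def2-SVP in the gas phase.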